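`c1coc(/[CH:6]=[CH:5]/[CH:3]=[CH:8]/COC[CH:4]=[CH2:1])c1`

The furan ring sits directly on C6, one end of the unsaturated chain C6, C5, C3, C8. At the other end, C8 carries a methylene group, and that methylene leads through an ether oxygen and a second methylene to C4, which is joined by a double bond to the terminal carbon C1. The reaction as drawn is `c1coc(/[CH:6]=[CH:5]/[CH:3]=[CH:8]/COC[CH:4]=[CH2:1])c1>>c1coc([C@@H:6]2[CH2:1][C@H:4]3COC[C@@H:8]3[CH:3]=[CH:5]2)c1`.

Which carbons make up the two reacting units? C6, C5, C3 and C8 form a diene: C5-C6 and C8-C3 are drawn as double bonds, with the single bond C3-C5 between them. C4 and C1 form an alkene, drawn as the double bond C4-C1. The tether ties the two units into one molecule, so this is an intramolecular Diels-Alder reaction.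

Which atoms pair up? C8 and C4 stand three atoms apart along the tether, so a bond between them closes a five-membered ring that holds the ether oxygen. C6 and C1 are the remaining ends, and the bond between them closes the six-membered carbocycle C6, C1, C4, C8, C3, C5.

What does the product hold? In `[CH:5]1=[CH:3][C@H:8]2COC[C@@H:4]2[CH2:1][C@H:6]1c1ccco1`, C8-C4 is the new bond shared by the two rings. C3-C5 rises to a double bond, the one double bond of the carbocycle. C5-C6, C8-C3 and C4-C1 each drop to a single bond. The furan ring stays as drawn, now on the saturated carbon C6, which is also bonded to C1 and C5. C6, C4 and C8 are stereocentres in the product.

How high is the barrier to this ring closure, and how far does it differ from one setting to another?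

Energies are electronic, at B3LYP-D3(BJ)/def2-SVP; the barrier is counted from the minimum at the reactant end of the path; each number in a solvent rests on single points at the gas-phase geometries and is set against the gas phase; 0.5 kcal/mol or less counts as about the same. The calculation finds a barrier of 17.4 kcal/mol in the gas phase for this ring closure. In acetonitrile the conductor-like model raises the barrier by 0.1 kcal/mol and SMD raises it by 0.2 kcal/mol: both count as about the same as in the gas phase. In toluene the conductor-like model raises the barrier by 0.1 kcal/mol and SMD raises it by 0.3 kcal/mol: both count as about the same as in the gas phase. In the conductor-like model the barrier comes out about the same in acetonitrile and in toluene: 0.0 kcal/mol apart.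

Charges are IAO charges. The labelled atoms are the diene carbons C6, C5, C3 and C8 and the alkene carbons C4 and C1, and at them C8-C4 and C6-C1 form, C3-C5 rises to a double bond, and C5-C6, C8-C3 and C4-C1 each drop to a single bond. The labelled atoms bear about as much charge, whatever its sign, at the transition state as at the reactant end of the path. In every 100 steps computed alike whose labelled atoms bear about as much charge, signs aside, at the transition state, acetonitrile in the conductor-like model lowers the barrier in 47, raises it in 18 and leaves it about the same in 35: this step belongs to the 35 with about the same barrier; in SMD acetonitrile leaves this step's barrier about the same.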